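Step to work through: `C[SiH2:1][CH2:4]/[CH:7]=[CH:6]/c1ccc(C(F)(F)F)cc1>>C[SiH2:1][C@@H:6](c1ccc(C(F)(F)F)cc1)[CH:7]=[CH2:4]`. On the silicon, Si1, sit one methyl group and two hydrogens, and its fourth bond goes to C4, a methylene carbon. C4 is joined to C7, which carries one hydrogen and is double-bonded to C6. C6 carries one hydrogen and a phenyl ring, and that ring has a trifluoromethyl group at its para position, opposite the bond to C6. The double bond C7-C6 is drawn trans, with C4 and the aryl ring on opposite sides of it. The reactant, then, is a silane with a three-carbon chain on silicon: Si1 at one end of the chain, the aryl ring at the other.

Now the change. The silicon moves across the chain from one end to the other: Si1-C4 breaks and Si1-C6 forms. In the same step, C7-C6 drops to a single bond and C4-C7 rises to a double bond. What is new in the product: C6 is a saturated carbon with four different groups on it, silicon among them, drawn with one fixed configuration, and C4 is now a terminal alkene carbon with two hydrogens.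

This reaction's class has a card (a summary in numbers, counted over reactions of one class), which rests on 51 reactions of our own computing; each is, as drawn, a 1,3-silyl shift of an allylsilane; these reactions all start from an allylsilane with an (E) group at position 3 and one methyl group and two hydrogens on silicon. Electronic energies throughout, at ωB97M-V/def2-TZVP//B3LYP-D3(BJ)/def2-SVP in the gas phase; barriers are measured from the minimum at the reactant end of the path. 47.5 kcal/mol is the card's median barrier, and 43.3 kcal/mol to 50.6 kcal/mol holds eight of ten of its barriers. Tried on its own members, each left out in turn, the median of the others misses the calculated barrier by 2.5 kcal/mol on the mean; 53% of these estimates lie within two kcal/mol. The estimate for this reaction is 47.5 kcal/mol: the median of the members beside it. For this reaction the calculation gives a barrier of 45.7 kcal/mol. This barrier lies inside the span in which eight of ten of the card's barriers lie. The estimate is 1.8 kcal/mol too high; this miss is smaller than the card's mean error, 2.5 kcal/mol. At the saddle point, Si1-C6 spans 2.32 Å to 2.39 Å over the card's middle eight tenths, is estimated at 2.36 Å and calculated at 2.37 Å; Si1-C4 spans 2.34 Å to 2.46 Å over the card's middle eight tenths, is estimated at 2.41 Å and calculated at 2.45 Å.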